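`CC[N+:8](=[CH2:2])[O-:6].NC(=O)[CH:5]=[CH2:4]`

Five reacting atoms, C2, N8, O6, C4 and C5, make up the ring in which the bonds change at the saddle point of `CC[N+:8](=[CH2:2])[O-:6].NC(=O)[CH:5]=[CH2:4]>>CC[N:8]1[CH2:2][C@@H:5](C(N)=O)[CH2:4][O:6]1`. The step drawn here, read from left to right, is a 1,3-dipolar cycloaddition of a nitrone to an alkene. The nitrone `[CH2:2]=[N+:8]([O-:6])CC` supplies the three-atom chain C2, N8, O6: C2 is a methylene carbon joined to N8 by a double bond, N8 bears an ethyl group and a formal positive charge, and O6 bears a formal negative charge. The alkene `[CH2:4]=[CH:5]C(N)=O` supplies C4 and C5: C4 is its terminal methylene carbon, and C5 bears one hydrogen and the carbamoyl group. Two bonds form: C2-C5 joins the methylene carbon of the nitrone to the substituted alkene carbon, and O6-C4 joins the nitrone oxygen to the terminal alkene carbon. C2-N8 drops to a single bond, and C5-C4 drops to a single bond. The transition state is exo, with carbamoyl as the reference group, and in it the carbamoyl C=O lies s-trans to the reacting C5-C4 double bond. What is new in the product `CC[N:8]1[CH2:2][C@@H:5](C(N)=O)[CH2:4][O:6]1` is an uncharged saturated ring of five atoms, in which C5 is a stereocentre carrying the carbamoyl group. B3LYP-D3(BJ)/def2-SVP for energies, geometries and harmonic frequencies alike, ideal gases at 298.15 K and 1 atm each; in this class two molecules meet at the saddle point, and barriers count from the separated molecules. To the electronic barrier are added the changes in zero-point energy and thermal enthalpy and the entropy term, which is minus the temperature times the change in entropy. This step has an electronic barrier of 5.7 kcal/mol; in free energy it stands at 19.7 kcal/mol: a correction of +14.0 kcal/mol. Taken alone the entropy term amounts to +13.1 kcal/mol; joining two freely moving molecules into one unit at the saddle point trades translation and rotation for vibration. Among 318 steps of this class the correction runs from +13.6 kcal/mol to +15.5 kcal/mol in four cases of five, with +14.6 kcal/mol as its median; the step told here lies inside that range. A margin of 1.0 kcal/mol around the electronic barrier plus 14.6 kcal/mol took in at least four in five of these steps: keep it for a further step. 5.7 kcal/mol plus 14.6 kcal/mol makes 20.3 kcal/mol; computed: 19.7 kcal/mol; the gap, 0.6 kcal/mol, lies inside the margin.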